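`C/[N:3]=[N+:8](/C)[O-:6].[CH:4]#[CH:2]`

Five atoms make up the ring in which the bonds change: N3, N8 and O6 of `C/[N:3]=[N+:8](/C)[O-:6]`, and C2 and C4 of `[CH:4]#[CH:2]`. N3-C4 forms at one end of the three-atom unit and O6-C2 forms at the other, and these two new bonds close the ring of `C[N:3]1[N:8](C)[O:6][CH:2]=[CH:4]1`. C4-C2, a triple bond in the reactant, is a double bond in the product, and N3-N8 drops to a single bond. In the drawn reactant N8 carries a formal positive charge and O6 a formal negative charge; the drawn product carries neither.

How high is the saddle point between these structures? Which kind of energy is meant, and from which zero does the count start? How far apart do the numbers lie for one and the same saddle point?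

Barriers are counted from the separated molecules; unless something else is named they are given in electronic energy, in the gas phase, at ωB97M-V/def2-TZVP//B3LYP-D3(BJ)/def2-SVP. For this step the calculation gives a 27.5 kcal/mol barrier in electronic energy above the separated molecules at ωB97M-V/def2-TZVP//B3LYP-D3(BJ)/def2-SVP in the gas phase. The first correction is zero-point energy, and the saddle point then carries a 28.9 kcal/mol barrier in electronic energy with zero-point energy above the separated molecules at ωB97M-V/def2-TZVP//B3LYP-D3(BJ)/def2-SVP in the gas phase. The next kind of energy is enthalpy, with a 27.7 kcal/mol barrier in enthalpy above the separated molecules at ωB97M-V/def2-TZVP//B3LYP-D3(BJ)/def2-SVP in the gas phase. The step then comes out with a 39.3 kcal/mol barrier in free energy (harmonic, 1 atm) above the separated molecules at ωB97M-V/def2-TZVP//B3LYP-D3(BJ)/def2-SVP in the gas phase.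

The treatment of low modes after Grimme gives each vibration an entropy between that of a harmonic oscillator and that of a free rotor, closer to the rotor the softer the vibration, while zero-point energy and enthalpy stay harmonic. With this treatment the calculation has a 39.3 kcal/mol barrier in free energy (low modes after Grimme, 1 atm) above the separated molecules at ωB97M-V/def2-TZVP//B3LYP-D3(BJ)/def2-SVP in the gas phase. The standard state is the remaining choice within the free energy. On the molar standard state the harmonic treatment gives a 37.4 kcal/mol barrier in free energy (harmonic, 1 M) above the separated molecules at ωB97M-V/def2-TZVP//B3LYP-D3(BJ)/def2-SVP in the gas phase, and the treatment after Grimme gives a 37.4 kcal/mol barrier in free energy (low modes after Grimme, 1 M) above the separated molecules at ωB97M-V/def2-TZVP//B3LYP-D3(BJ)/def2-SVP in the gas phase.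

From where is the climb counted? The second zero of this step gives a 31.3 kcal/mol barrier in electronic energy above the complex of the two partners at ωB97M-V/def2-TZVP//B3LYP-D3(BJ)/def2-SVP in the gas phase. The same zero, in free energy with the treatment after Grimme, gives a 34.5 kcal/mol barrier in free energy (low modes after Grimme, 1 atm) above the complex of the two partners at ωB97M-V/def2-TZVP//B3LYP-D3(BJ)/def2-SVP in the gas phase. Counted from the complex of the two partners the barrier in electronic energy at B3LYP-D3(BJ)/def2-SVP in the gas phase is 5.0 kcal/mol higher than counted from the separated molecules. The depth of the complex is no sharp number here: in a double-zeta basis close partners borrow each other's basis functions, and that lowers both the complex and the transition state by a few kcal/mol against the separated molecules.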